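The question is what happens, bond by bond, in the step `F[C:8]F.COC(OC)[C:5](C)=[CH2:6]>>COC(OC)[C@@:5]1(C)[C:8](F)(F)[CH2:6]1`, and how high its barrier stands.

C8 carries two fluorine atoms. C5 carries a methyl group and a carbon that holds two methoxy groups, while C6 is a bare methylene end joined to C5 by the double bond. The two alkene carbons therefore differ in their substituents: two carbon groups on C5, two hydrogens on C6. Partner A is `F[C:8]F`, which bears C8, and partner B is `[CH2:6]=[C:5](C)C(OC)OC`, which bears C5 and C6. The step drawn here, read from left to right, is an addition of a singlet carbene to an alkene (cyclopropanation).

Two bonds form, C8-C6 and C8-C5, and C6-C5 drops to a single bond. The product holds a three-membered ring, and its C5 bears four different groups.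

Does the carbon C8 stand equally distant from C5 and C6 at the saddle point? The optimised structure has 1.99 Å for C8-C6 and 2.59 Å for C8-C5 at the transition state. Bond orders are Wiberg bond orders in the IAO basis and charges are IAO charges, at B3LYP-D3(BJ)/def2-SVP. How far has each bond come at that point? The calculation finds a C8-C6 bond order of 0.44 at the transition state, a C8-C5 bond order of 0.31 and a C6-C5 bond order of 1.50. In terms of progress, on average the two forming bonds stand at 36% of their change in bond order. Where does this saddle point lie between the two ends? The transition state is early. Does the change run in a single stretch, or does the path pass through separate stages? Along the path the bonds change in one stage.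

Which partner gives electrons to the other on the way up? Partner B has given up 0.16 e of charge at the transition state, and partner A has taken up 0.16 e of charge at the transition state. The frontier orbitals of the separated partners speak to the same question: the gap from the HOMO of partner B to the LUMO of partner A at B3LYP-D3(BJ)/def2-SVP, 4.5 eV, is smaller than the gap from the HOMO of partner A to the LUMO of partner B at B3LYP-D3(BJ)/def2-SVP, 8.4 eV.

How high is the barrier, then? Unless something else is named, barriers are counted from the complex of the two partners and given in enthalpy, in the gas phase, at ωB97M-V/def2-TZVP//B3LYP-D3(BJ)/def2-SVP. For this step the calculation gives a barrier of 8.5 kcal/mol above the complex of the two partners, in enthalpy at ωB97M-V/def2-TZVP//B3LYP-D3(BJ)/def2-SVP in the gas phase.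

Where does the step end? The ring-closed product lies at a reaction energy of -45.9 kcal/mol between the minima at the two ends of the path, in enthalpy at ωB97M-V/def2-TZVP//B3LYP-D3(BJ)/def2-SVP in the gas phase.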